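Look at the ring on the left of `COC(=O)[C:6]1=[C:2](O[Si](C)(C)C)[O:4][C:9](=[O:10])[C:5]1=[O:1]>>COC(=O)[C:6]([C:2](O[Si](C)(C)C)=[O:4])=[C:5]=[O:1].[C-:9]#[O+:10]`. It has five atoms: O4, C9, C5, C6 and C2. C9 and C5 are neighbouring ring carbonyl carbons, with O10 on C9 and O1 on C5. C6 carries the methyl ester. C2 carries the trimethylsilyloxy group and is joined to C6 by the ring double bond. O4 links C2 to C9.

As drawn, from left to right, this step is a loss of carbon monoxide from a furan-2,3-dione to an alpha-oxoketene.

Two bonds break, O4-C9 and C9-C5, and C9 leaves with O10 as carbon monoxide. In the drawn product, C6-C2 drops to a single bond, O4-C2 rises to a double bond and C5-C6 rises to a double bond. So C5 ends in the ketene unit with C6 and O1, and C2 in the carbonyl of a silyl ester.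

From the structures alone, the forecaster judged the two neighbouring ring carbonyls to be an unfavourable arrangement. It expected the silyloxy carbon to turn readily into an ester carbon. It argued that carbon monoxide would be a very good leaving fragment. It reasoned that the barrier should resemble those of decarbonylations that go on heating. The forecaster reasoned that two lost sigma bonds would be set against a new carbonyl, a ketene and the triple bond of carbon monoxide. It expected the step to stay uphill in electronic energy because ketenes would be less stable than the ring carbonyls they replace.

Now the calculation. Barriers are counted from the reactant at its lowest located minimum; unless something else is named they are given in electronic energy, in the gas phase, at ωB97M-V/def2-TZVP//B3LYP-D3(BJ)/def2-SVP. The climb to the saddle point comes out as a 21.8 kcal/mol barrier in electronic energy above the reactant at its lowest located minimum at ωB97M-V/def2-TZVP//B3LYP-D3(BJ)/def2-SVP in the gas phase. The blind forecast of 29.0 kcal/mol for the barrier in electronic energy above the reactant at its lowest located minimum at ωB97M-V/def2-TZVP//B3LYP-D3(BJ)/def2-SVP in the gas phase was 7.2 kcal/mol too high.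

The same geometries can be taken through other levels. With the saddle point and the minima on both sides kept as optimised at B3LYP-D3(BJ)/def2-SVP, the barrier in electronic energy above the reactant at its lowest located minimum in the gas phase comes to 22.6 kcal/mol at B3LYP-D3(BJ)/def2-SVP, 21.1 kcal/mol at B3LYP-D3(BJ)/6-31G(d), 23.3 kcal/mol at M06-2X/6-31G(d), 22.4 kcal/mol at M06-2X/def2-TZVP and 21.8 kcal/mol at ωB97M-V/def2-TZVP. Set against the level of the geometries, going from B3LYP-D3(BJ)/def2-SVP to B3LYP-D3(BJ)/6-31G(d)//B3LYP-D3(BJ)/def2-SVP, in electronic energy in the gas phase, lowers the barrier, counted from the reactant at its lowest located minimum, by 1.5 kcal/mol. In the same comparison, going from B3LYP-D3(BJ)/def2-SVP to M06-2X/6-31G(d)//B3LYP-D3(BJ)/def2-SVP, in electronic energy in the gas phase, moves the barrier, counted from the reactant at its lowest located minimum, by 0.7 kcal/mol, which counts as about the same. Then going from B3LYP-D3(BJ)/def2-SVP to M06-2X/def2-TZVP//B3LYP-D3(BJ)/def2-SVP, in electronic energy in the gas phase, moves the barrier, counted from the reactant at its lowest located minimum, by 0.2 kcal/mol, which counts as about the same.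

Now where the step leads. The path ends with a 2.9 kcal/mol reaction energy in electronic energy between the minima at the two ends of the path at ωB97M-V/def2-TZVP//B3LYP-D3(BJ)/def2-SVP in the gas phase. A second figure is a 9.2 kcal/mol reaction energy in electronic energy between the minima at the two ends of the path at B3LYP-D3(BJ)/def2-SVP in the gas phase. A third is a 5.2 kcal/mol reaction energy in electronic energy between the separate, relaxed molecules of the two sides at ωB97M-V/def2-TZVP//B3LYP-D3(BJ)/def2-SVP in the gas phase. The blind forecast of 6.0 kcal/mol for the reaction energy in electronic energy between the separate, relaxed molecules of the two sides at ωB97M-V/def2-TZVP//B3LYP-D3(BJ)/def2-SVP in the gas phase was 0.8 kcal/mol too high, which counts as a hit.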